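`CC(C)[C:2](C)=[C:6]=O.C[CH:7]=[O:8]`

Start with the drawn structures. The ketene `C[C:2](=[C:6]=O)C(C)C` has a methyl group and an isopropyl group on C2, and C2 is double-bonded to C6, which carries the ketene oxygen. Its partner is an aldehyde whose carbonyl carbon is C7 and whose carbonyl oxygen is O8. C2-C7 forms, C6-O8 forms, and C2-C6 and C7-O8 each drop to a single bond. The drawn product `CC(C)[C@@:2]1(C)[C:6](=O)[O:8][C@@H:7]1C` holds a four-membered ring.

What varies? One group, and it stands directly on C7, an atom of a forming bond. In the methyl member the aldehyde is `CC=O`, and in the ethyl member it is `CCC=O`. The ketene is the same in both.

What should that swap do to the barrier? The forecaster reasoned that ethyl would add only slightly to the repulsion near the forming C2-C7 bond, since it could turn its end carbon away from the groups on C2. The forecaster thought the electronic effect of the swap would nearly cancel. It expected the ring to close more easily with the smaller methyl group on C7. The forecaster concluded that the two barriers would be about the same, with a small edge to methyl.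

Now the barriers. The level is ωB97M-V/def2-TZVP//B3LYP-D3(BJ)/def2-SVP in the gas phase and the energies are given in electronic energy, unless something else is named; a barrier is counted from the separated molecules. The blind forecast that the two barriers would come out about the same does not hold: the barrier in electronic energy above the separated molecules at ωB97M-V/def2-TZVP//B3LYP-D3(BJ)/def2-SVP in the gas phase for the methyl member, 26.5 kcal/mol, is higher than that for the ethyl member, 25.2 kcal/mol. On the gap, the blind forecast of 0.5 kcal/mol for the gap between the two barriers in electronic energy above the separated molecules at ωB97M-V/def2-TZVP//B3LYP-D3(BJ)/def2-SVP in the gas phase came out 0.8 kcal/mol too small. From the methyl member to the ethyl member, the barrier in electronic energy above the separated molecules at ωB97M-V/def2-TZVP//B3LYP-D3(BJ)/def2-SVP in the gas phase of the ethyl member lies 1.3 kcal/mol below that of the methyl member.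

What does each transition state look like? The varied group stands on C7, and the bond to ask about next is C2-C7. C2-C7 at the transition state of the ethyl member, 2.32 Å, is shorter than that bond at the transition state of the methyl member, 2.48 Å. Bond orders come in here too. By bond order is meant the Wiberg bond order in the IAO basis, at B3LYP-D3(BJ)/def2-SVP. On that scale, the share of its change in bond order that C2-C7 has made at the transition state of the methyl member, 27%, and that at the transition state of the ethyl member, 31%, are about the same.

The other forming bond, C6-O8, joins the aldehyde oxygen to the central ketene carbon. C6-O8 at the transition state of the methyl member, 1.70 Å, is shorter than that bond at the transition state of the ethyl member, 1.84 Å. In bond order, the share of its change in bond order that C6-O8 has made at the transition state of the ethyl member, 38%, is smaller than that at the transition state of the methyl member, 48%. Inside the methyl member, at the transition state of the methyl member, C6-O8 is further along than C2-C7. Along the path, the transition state is early in both members.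

Where does the step end? The reaction energy in electronic energy between the separate, relaxed molecules of the two sides at ωB97M-V/def2-TZVP//B3LYP-D3(BJ)/def2-SVP in the gas phase for the methyl member, -35.8 kcal/mol, and that for the ethyl member, -35.6 kcal/mol, are about the same. For the method that gave the geometries, the barrier in electronic energy above the separated molecules at B3LYP-D3(BJ)/def2-SVP in the gas phase for the methyl member, 21.5 kcal/mol, and that for the ethyl member, 21.7 kcal/mol, are about the same.

One question remains. How does the barrier go with the C6-O8 distance at the transition state in this pair?

In this pair the lower barrier in electronic energy above the separated molecules at ωB97M-V/def2-TZVP//B3LYP-D3(BJ)/def2-SVP in the gas phase goes with the longer C6-O8 distance at the transition state.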